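`C[Si](C)(C)[C@H:3]1[CH:5]=[CH:8][O:6]1>>C[Si](C)(C)/[CH:3]=[CH:5]/[CH:8]=[O:6]`

`Fc1cc(F)cc([C@H:3]2[CH:5]=[CH:8][O:6]2)c1>>Fc1cc(F)cc(/[CH:3]=[CH:5]/[CH:8]=[O:6])c1`

Each of the two reactions drawn here, read from left to right, is a four-electron ring opening of a 2H-oxete.

What stays the same in both reactions is the four-membered ring of C3, C5, C8 and O6, and what happens to it. In each reactant, C3 is a saturated carbon that bears one hydrogen and the varied group; C5 and C8 share the ring's double bond, and O6 links C8 back to C3. In both the trimethylsilyl member and the 3,5-difluorophenyl member, O6-C3 breaks and no new bond forms between atoms that were apart. C5-C3 rises to a double bond, C8-C5 drops to a single bond, and O6-C8 rises to a double bond. The one group that is changed sits on C3, an atom of the bond that breaks. In the trimethylsilyl member it is a silicon atom bearing three methyl groups, with the silicon bonded directly to C3. In the 3,5-difluorophenyl member it is a benzene ring bearing two fluorine atoms, with a ring carbon bonded directly to C3. Each product is an open-chain unsaturated aldehyde: C8 is the carbonyl carbon, and C3 carries the varied group at the far end of the chain.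

A barrier means, for both members, the height above the reactant at its lowest located minimum; gaps of 1.0 kcal/mol or less are left uncalled; each structure is the one optimised at B3LYP-D3(BJ)/def2-SVP, whatever the level of its energy; the kind of energy and the medium stay the same throughout: electronic energy, in the gas phase.

The trimethylsilyl member comes to a barrier of 25.4 kcal/mol at B3LYP-D3(BJ)/def2-SVP, the 3,5-difluorophenyl member to one of 17.9 kcal/mol: the two lie 7.5 kcal/mol apart, and the 3,5-difluorophenyl member has the lower barrier.

At ωB97M-V/def2-TZVP the calculation gives 28.3 kcal/mol for the trimethylsilyl member and 22.2 kcal/mol for the 3,5-difluorophenyl member; the gap is 6.1 kcal/mol, and the lower barrier is the 3,5-difluorophenyl member's.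

Going from B3LYP-D3(BJ)/def2-SVP to ωB97M-V/def2-TZVP, the barrier of the trimethylsilyl member moves by +2.9 kcal/mol, that of the 3,5-difluorophenyl member by +4.3 kcal/mol; with its sign, as the 3,5-difluorophenyl member's barrier less the trimethylsilyl member's, the gap reads -7.5 kcal/mol and then -6.1 kcal/mol: a move of 1.4 kcal/mol.

Among 368 counted pairs that 264 reactions of the class form, the median size of a barrier's move is 3.5 kcal/mol, that of a gap's move 0.3 kcal/mol; 1.5 kcal/mol or less is the move of eight gaps in ten; counted over the 296 pairs whose gap is called at B3LYP-D3(BJ)/def2-SVP: the same order at ωB97M-V/def2-TZVP in 279, the other order in none, too close to call in 17; this pair is among those counted.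

Should a further pair of this class come up, the gap at ωB97M-V/def2-TZVP is usually found within 1.5 kcal/mol of the gap at B3LYP-D3(BJ)/def2-SVP; a barrier by itself moves by 3.5 kcal/mol in the median, at least twice as far as a gap (0.3 kcal/mol); none of these numbers says how accurate either level is.

Worked on this pair: a move of 1.4 kcal/mol, within the allowance of 1.5 kcal/mol; the pair's order holds: the 3,5-difluorophenyl member has the lower barrier at B3LYP-D3(BJ)/def2-SVP and at ωB97M-V/def2-TZVP.

How often such an estimate holds was counted on some computed cases of the class; for further cases it may hold less often.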